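`O=[c:2]1[o:6][c:8](-c2ccc(-c3cccc(F)c3)s2)[n:5][s:3]1`

Take two bonds, C8-O6 and S3-C2, and find them in the drawing: `O=[c:2]1[o:6][c:8](-c2ccc(-c3cccc(F)c3)s2)[n:5][s:3]1>>O=[C:2]=[O:6].Fc1cccc(-c2ccc([C:8]#[N+:5][S-:3])s2)c1`. The step drawn here, read from left to right, is a loss of carbon dioxide from a 1,3,4-oxathiazol-2-one to a nitrile sulfide.

What do you have on the left? You have one molecule with a five-membered ring. Walk round that ring and you meet C2, O6, C8, N5 and S3, and S3 closes back onto C2. C2 carries an oxygen outside the ring by a double bond, and its ring neighbours are O6 and S3. What sits on C8? A thiophene, joined through a carbon next to its sulfur. The other carbon next to that sulfur bears a phenyl ring, with fluorine meta to the link. And N5? It carries no substituent, and its two partners are C8 and S3.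

Now, what happens to those two bonds? C8-O6 breaks, and S3-C2 breaks. The ring is cut in two places, and you get two molecules on the right. Are any bonds new? You will find no pair of atoms joined on the right that was unjoined on the left. One of the molecules there is carbon dioxide, made of C2, its outer oxygen and O6, and C2-O6 rises to a double bond. The other is the nitrile sulfide, an open chain of C8, N5 and S3, attached at C8 to the thiophene. C8-N5 is drawn there as a triple bond, N5 bears a formal positive charge, and S3 bears a formal negative charge.

The geometries come from B3LYP-D3(BJ)/def2-SVP and stay the same at both levels; each reaction energy is taken between the separate, relaxed molecules of the two sides; the comparison is of electronic energies in the gas phase. For this step the calculation gives a reaction energy of 17.2 kcal/mol at M06-2X/def2-TZVP and of 22.3 kcal/mol at ωB97M-V/def2-TZVP; the shift is +5.1 kcal/mol. For this class (261 counted steps), the same change of level shifts the reaction energy by +4.7 kcal/mol in the median, by +4.4 kcal/mol to +5.0 kcal/mol in eight of ten; among those counted, this step lies over that span. Given a further step of the class, its reaction energy at M06-2X/def2-TZVP plus 4.7 kcal/mol stands for the one at ωB97M-V/def2-TZVP; the margin is 0.3 kcal/mol, as far as that span reaches from the median; the margin tells how well the one level can stand in for the other in this class, not how accurate either is. Worked on this step, 17.2 kcal/mol plus 4.7 kcal/mol makes 21.9 kcal/mol; the value computed at ωB97M-V/def2-TZVP is 22.3 kcal/mol, 0.4 kcal/mol away, outside the margin.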